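`O=c1o[cH:5][cH:6][cH:3][cH:2]1.COC(OC)[CH:9]=[CH2:4]`

What has to happen for C2-C4 and C5-C9 to form in `O=c1o[cH:5][cH:6][cH:3][cH:2]1.COC(OC)[CH:9]=[CH2:4]>>COC(OC)[C@H:9]1[C@H:5]2OC(=O)[C@H:2]([CH:3]=[CH:6]2)[CH2:4]1`, and how high is the barrier?

The step drawn here, read from left to right, is a Diels-Alder reaction of a 2-pyrone with an alkene.

Two bonds have to be made, C2-C4 and C5-C9. No bond has to be broken outright. The ring partner is a six-membered ring of five carbons and one oxygen, with a carbonyl carbon in the ring. C2 stands next to that carbonyl carbon, C5 stands next to the ring oxygen, and C3 and C6 link them; each of these four atoms carries one hydrogen. The drawn double bonds of this ring are C2-C3 and C6-C5. The alkene has a terminal methylene carbon, C4, double-bonded to C9, and C9 carries one hydrogen and a carbon bearing two methoxy groups and a hydrogen. C2-C3 drops to a single bond, C6-C5 drops to a single bond, C4-C9 drops to a single bond, and C3-C6 rises to a double bond. New in the product is a six-membered carbon ring of C2, C3, C6, C5, C9 and C4, bridged from C5 to C2 by the ring oxygen and the carbonyl carbon. C5 now bears C9 beside the ring oxygen, and C2 bears C4 beside the carbonyl carbon.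

Measured from the separated molecules, the two barriers share one level, B3LYP-D3(BJ)/def2-SVP, which also gave geometries and harmonic frequencies; each gas counts as ideal, 1 atm, 298.15 K; in this class two molecules meet at the saddle point. From electronic to Gibbs free energy a barrier adds three changes: zero-point energy, thermal enthalpy, and entropy times minus the temperature. This step has an electronic barrier of 12.9 kcal/mol; in free energy it stands at 28.4 kcal/mol: a correction of +15.5 kcal/mol. Taken alone the entropy term amounts to +14.7 kcal/mol; joining two freely moving molecules into one unit at the saddle point trades translation and rotation for vibration. +15.5 kcal/mol is the median correction over 180 of the class's steps, and +14.8 kcal/mol to +16.3 kcal/mol holds four in five of them; the step told here lies inside that range. With 15.5 kcal/mol added, the electronic barrier met the barrier in free energy within 0.8 kcal/mol in at least four of five counted steps; the same serves for a further step of the class. 12.9 kcal/mol plus 15.5 kcal/mol makes 28.4 kcal/mol; computed: 28.4 kcal/mol; the gap, 0.0 kcal/mol, lies inside the margin.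

How often such an estimate holds was counted on some computed cases of the class; for further cases it may hold less often.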